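Groups at the reacting atoms, straight off the drawing `CCC[C@H:4]([CH:2]=[CH2:6])[N+:9](C)(C)[O-:1]>>CCC/[CH:4]=[CH:2]\[CH2:6][O:1][N:9](C)C`: a propyl chain and a vinyl group sit on C4, and two methyl groups sit on N9. As drawn, from left to right, this step is a [2,3]-Meisenheimer rearrangement of an allylic amine oxide. Left side, one molecule: `[CH2:6]=[CH:2][C@@H:4](CCC)[N+:9](C)(C)[O-:1]`. N9 carries a formal plus charge and O1 a formal minus charge, so the reactant is neutral overall, with the two charges on bonded atoms. C4 is a stereocentre, and its configuration is drawn. The vinyl group ends in C6, a methylene end double-bonded to C2. Right side, also one molecule: `CCC/[CH:4]=[CH:2]\[CH2:6][O:1][N:9](C)C`. It carries no formal charges. Counting bonds at the heteroatoms, O1 has one on the left and two on the right, while N9 has four on the left and three on the right. C6-O1 forms, a new bond between the methylene end and the oxygen. C4-N9 breaks, and the nitrogen stays attached to O1. Along the three-carbon unit C4, C2, C6, the drawing changes as well: C2-C4 rises to a double bond and C6-C2 drops to a single bond. C4 is now an alkene carbon, so the stereocentre is gone. The new double bond is drawn cis, with the propyl chain on C4 and C6 on C2 on the same side.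

Both reaction energies are differences between the reactant and the product, each at its lowest located minimum, product side less reactant side; everything here is at B3LYP-D3(BJ)/def2-SVP in the gas phase, the geometries and harmonic frequencies too; throughout this class one molecule becomes another; free energies are for ideal gases at 298.15 K, each species at 1 atm; the entropy term of a correction is minus that temperature times the change of entropy, so a loss of entropy gives it a plus sign. This step's reaction energy: -16.0 kcal/mol in electronic energy, -17.8 kcal/mol in free energy; the correction is -1.8 kcal/mol. The entropy term alone comes to -2.0 kcal/mol: as many molecules leave as entered, and what changes is mostly vibration; the rest of the correction, +0.2 kcal/mol, is zero-point energy and thermal enthalpy. Leaving the class aside and counting all 17,607 computed steps in which one molecule becomes another, none larger than 26 non-hydrogen atoms, the median correction is +0.1 kcal/mol, four in five from -1.6 kcal/mol to +3.1 kcal/mol; for any such step of a class not counted here the rule by the count of molecules lets the electronic reaction energy stand as the estimate; margin 3.0 kcal/mol. -1.8 kcal/mol is the median correction of 91 counted steps of this one class; four in five of them lie from -2.5 kcal/mol to -1.0 kcal/mol; this step lies inside that range. Knowing the class sharpens the estimate: take 1.8 kcal/mol off the electronic reaction energy of a further step to reach the one in free energy, margin 0.8 kcal/mol, and at least four in five of the counted corrections lie that near the median; neither margin says how accurate a reaction energy is at this level: each measures the spread of the correction. Here the rule by the count of molecules leaves -16.0 kcal/mol as it stands, and the calculation gives -17.8 kcal/mol: a gap of 1.8 kcal/mol, inside that rule's margin of 3.0 kcal/mol. With the class's median, -16.0 kcal/mol less 1.8 kcal/mol, the estimate for this step, -17.8 kcal/mol, meets the computed value to the tenth; the nearer estimate is the class's.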